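Let us put the drawing up and read it before anything else: `FC(F)(F)[C:6]([CH:7]=[CH2:4])=[CH2:5].c1cncc(C[CH:3]=[O:8])c1>>FC(F)(F)[C:6]1=[CH:7][CH2:4][C@@H:3](Cc2cccnc2)[O:8][CH2:5]1`. On one side we have the four-carbon chain C4, C7, C6, C5, with the trifluoromethyl group on C6. On the other side we have the aldehyde, with C3 and O8 as its reacting atoms and the pyridine ring held one carbon away from C3. The second member carries fluorine on C6 in place of that group: `C=CC(=C)F`. The aldehyde is the same in both.

Two bonds form, C4-C3 and C5-O8, and a ring of six atoms closes. As the ring closes, C7-C6 rises to a double bond, C4-C7 and C6-C5 drop to single bonds, and C3-O8 drops to a single bond. The changed group therefore stands on an atom that takes no new bond. C6 is a neighbour of C5, which takes O8, and it sits further off from C4.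

What would a chemist say from the drawing alone? The forecaster reasoned that an unactivated aldehyde would be a weak partner and that the electron richness of the chain would govern the barrier. The forecaster thought that the trifluoromethyl group would drain electron density from both ends of the chain. It reasoned that fluorine would withdraw through the bonds yet donate through its lone pairs into the pi system. The forecaster expected the fluoro member to have the lower barrier. It reasoned that the poor aldehyde and the seat of the group on C6 would hold the gap in check.

Unless the sentence names something else, read every energy as electronic energy at ωB97M-V/def2-TZVP on geometries from B3LYP-D3(BJ)/def2-SVP in the gas phase and every barrier as measured from the separated molecules. Concerning the direction of the effect, the blind forecast that the fluoro member would have the lower barrier does not hold: the barrier in electronic energy above the separated molecules at ωB97M-V/def2-TZVP//B3LYP-D3(BJ)/def2-SVP in the gas phase for the trifluoromethyl member, 21.8 kcal/mol, is lower than that for the fluoro member, 27.7 kcal/mol. The blind forecast of 2.5 kcal/mol for the gap by which the fluoro member would lie below the other, both barriers taken in electronic energy above the separated molecules at ωB97M-V/def2-TZVP//B3LYP-D3(BJ)/def2-SVP in the gas phase, came out 8.4 kcal/mol too large. Side by side in the calculation, the barrier in electronic energy above the separated molecules at ωB97M-V/def2-TZVP//B3LYP-D3(BJ)/def2-SVP in the gas phase of the trifluoromethyl member lies 5.9 kcal/mol below that of the fluoro member. We set a second pair of barriers beside it: the barrier in electronic energy above the separated molecules at B3LYP-D3(BJ)/def2-SVP in the gas phase for the fluoro member, 21.9 kcal/mol, is higher than that for the trifluoromethyl member, 15.2 kcal/mol.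

Where does the step end? The reaction energy in electronic energy between the separate, relaxed molecules of the two sides at ωB97M-V/def2-TZVP//B3LYP-D3(BJ)/def2-SVP in the gas phase for the trifluoromethyl member, -31.3 kcal/mol, is lower than that for the fluoro member, -27.6 kcal/mol.

Now we look at each transition state. By bond order is meant the Wiberg bond order in the IAO basis, by charge the IAO charge, at B3LYP-D3(BJ)/def2-SVP. How evenly do C4-C3 and C5-O8 change in each member? The synchronicity at the transition state of the trifluoromethyl member, 0.95, is larger than that at the transition state of the fluoro member, 0.86. Along the path, the transition state is central in both members.

Now the progress of the two new bonds and the atoms other than C5. The two members are about the same in the mean share of their change in bond order that the two forming bonds have made, the charge on C4, the charge on C3 and the charge on O8, all at the transition state.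

That leaves C5, the neighbour of C6. The charge on C5 at the transition state of the trifluoromethyl member, -0.12 e, is more positive than that at the transition state of the fluoro member, -0.18 e. Does the charge on C5 at the transition state go along with the barrier here?

In this pair the lower barrier in electronic energy above the separated molecules at ωB97M-V/def2-TZVP//B3LYP-D3(BJ)/def2-SVP in the gas phase goes with the less negative charge on C5 at the transition state.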